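`F[C:2]([CH:3]=[CH2:8])=[CH2:6].COC(=O)[C:7](Cl)=[CH2:5]`

Bonds to make: C8-C7 and C6-C5, both new carbon-carbon single bonds. No bond has to break outright, so the remaining bookkeeping is all bond order. C8-C3 drops to a single bond, C2-C6 drops to a single bond, and C7-C5 drops to a single bond. C3-C2 rises to a double bond. The whole reaction, with labels on the reacting atoms: `F[C:2]([CH:3]=[CH2:8])=[CH2:6].COC(=O)[C:7](Cl)=[CH2:5]>>COC(=O)[C@@:7]1(Cl)[CH2:8][CH:3]=[C:2](F)[CH2:6][CH2:5]1`.

The four-carbon partner is `C=CC(=C)F`, labelled `F[C:2]([CH:3]=[CH2:8])=[CH2:6]`. It is an open-chain diene whose carbons run C6, C2, C3, C8, with methylene ends at C6 and C8. Its one substituent is a fluorine on the inner carbon C2, and C3 carries a hydrogen. So the fluorine stands one atom away from the reacting end C6, and C8 has only the hydrogen-bearing C3 beside it.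

The alkene is `C=C(Cl)C(=O)OC`, labelled `COC(=O)[C:7](Cl)=[CH2:5]`. C5 is a plain methylene. C7 carries a chlorine and a methyl ester group, joined through the carbonyl carbon, and has no hydrogen. Both substituents therefore sit directly on a reacting atom.

At the transition state the reacting atoms form a ring of six atoms, and the path taken is the exo one, with the ester carbonyl group s-cis to the C7-C5 double bond.

The product is `COC(=O)[C@@]1(Cl)CC=C(F)CC1`, labelled `COC(=O)[C@@:7]1(Cl)[CH2:8][CH:3]=[C:2](F)[CH2:6][CH2:5]1`, a cyclohexene. Going round the ring: C7, C8, C3, C2, C6, C5, and back to C7. The fluorine stays on C2, which is now one of the two alkene carbons of the ring, and C3 is the other, still with its hydrogen. The chlorine and the ester group both stay on C7, a stereocentre drawn with one configuration, flanked by the methylenes C8 and C5. C2 and C7 stand opposite each other in the ring, three bonds apart whichever way round one counts.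

For this reaction's class there is a card, counted over 38 reactions that we computed ourselves; as drawn, each is a Diels-Alder reaction, and each has a path that joins its two ends; all of them are computed here along the path that puts the dienophile's carbonyl, cyano or nitro group exo (away from the diene's inner carbons) and places the carbon that bears it 1,4 to the diene's substituted carbon on the new ring, and pair a 2-substituted open-chain diene with a 1,1-disubstituted alkene. A barrier counts from the separated molecules; all energies are electronic, at ωB97M-V/def2-TZVP//B3LYP-D3(BJ)/def2-SVP in the gas phase. The card's median barrier is 16.8 kcal/mol, and eight of ten of its barriers lie between 14.9 kcal/mol and 18.5 kcal/mol. How far such an estimate carries, the members show: left out in turn and given the median of the others, they are missed by 1.4 kcal/mol on the mean; for 82% of them the estimate lies within two kcal/mol. This reaction's own estimate, made without it, is 16.6 kcal/mol. Its calculated barrier is 18.5 kcal/mol. Among the card's barriers this one lies at the upper edge of the span that holds eight of ten. The estimate came out 1.9 kcal/mol too low, a miss about as large as the card's mean error of 1.4 kcal/mol. At the saddle point, C8-C7: between 2.51 Å and 2.79 Å in eight of ten of the card's reactions, 2.62 Å by the card's estimate, 2.55 Å in the calculation; C6-C5: between 1.99 Å and 2.09 Å in eight of ten of the card's reactions, 2.03 Å by the card's estimate, 2.04 Å in the calculation. By how far its bonds have changed, this is an early transition state.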